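The bonds to be made and broken can be read off `Fc1ccccc1[C:9]#[N+:1][S-:3].NC(=O)[CH:6]=[CH2:5]>>NC(=O)[C@H:6]1[C:9](c2ccccc2F)=[N:1][S:3][CH2:5]1`. C9-C6 forms and S3-C5 forms. No bond breaks outright. C9-N1, drawn as a triple bond, drops to a double bond, and C6-C5, drawn as a double bond, drops to a single bond.

As drawn, from left to right, this step is a 1,3-dipolar cycloaddition of a nitrile sulfide to an alkene.

What is the nitrile sulfide? It is `Fc1ccccc1[C:9]#[N+:1][S-:3]`, and its reacting chain runs through three atoms: C9, N1 and S3. C9 is triply bonded to N1, N1 bears the formal positive charge, and S3, at the end of the chain, bears the formal negative charge.

What sits on that chain? C9 carries a phenyl ring, and S3 carries no group at all. The phenyl ring bears a fluorine atom in an ortho position, on the ring carbon next to the one bonded to C9.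

What is the alkene? It is `NC(=O)[CH:6]=[CH2:5]`, with C6 and C5 as its two alkene carbons. C6 bears one hydrogen and a primary amide group, attached through the amide carbon. That carbon holds a doubly bonded oxygen and an amino group. C5 is a methylene end, with two hydrogens and no other group.

Which atoms meet? C9, the end of the chain that bears the aryl group, meets C6, the alkene carbon that bears the amide group. S3, the bare end of the chain, meets C5, the methylene end. The aryl and amide groups thus come to stand on neighbouring atoms.

What comes out? The product `NC(=O)[C@@H:6]1[CH2:5][S:3][N:1]=[C:9]1c1ccccc1F` holds a ring of five atoms. Going round it, C6 is bonded to C9, C9 to N1 by a double bond, N1 to S3, S3 to C5, and C5 back to C6.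

What does each of these atoms carry in the product? C6 keeps its hydrogen and its amide group and is a stereocentre as drawn. C9 keeps the fluorinated phenyl ring, and C5 keeps its two hydrogens. N1 and S3 carry no further group, and neither bears a formal charge. Nothing leaves in this step as drawn: every atom of the two molecules stands in the product.

A bond's progress is the share made of its change in Wiberg bond order from end to end of the path; the energies, electronic, in the gas phase, at B3LYP-D3(BJ)/def2-SVP, count from the complex of the two partners. 11.4 kcal/mol is the barrier, -32.6 kcal/mol the reaction energy. The saddle point in numbers: C9-C6 2.25 Å (bond order 0.27) and S3-C5 2.57 Å (bond order 0.34). On the mean the two forming bonds have come 31% of their way at the saddle point; the 410 steps of its class computed alike show a median of 27%, eight of ten between 22% and 32%: this step lies at the upper edge of that span, within a point of its end. Cut in two at their median reaction energy, -33.6 kcal/mol, these steps part so: the more downhill half has its saddle points at a median of 26%, the other half at 29%: in this class the bonds have come less far at the saddle points of the more downhill steps; this step is of the less downhill half. Over 87 classes computed alike the classes' saddle points lie at a median of 27% in the most downhill third of the classes, by their median reaction energies (-107.9 kcal/mol to -31.5 kcal/mol), of 39% in the middle third and of 51% in the third at the uphill end (-9.5 kcal/mol to +39.7 kcal/mol); this step's class, at -33.6 kcal/mol, stands in the first third; for related steps textbooks know this direction, the more downhill the earlier the saddle point, as the Hammond postulate. In this step's class the bonds have come within 5 points of the class's median in eight of ten or more of the steps: so much to allow for on a next step of the class; less far the more downhill that next step is. B3LYP-D3(BJ)/def2-SVP puts this step's reaction energy too high: on the same geometries ωB97M-V/def2-TZVP gives -41.9 kcal/mol. At ωB97M-V/def2-TZVP the median reaction energy for this step's class would be about -44 kcal/mol in place of -33.6 kcal/mol.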